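Here is your molecule: `Fc1c(-c2nc3ncccc3o2)cc[cH:3][c:5]1[NH:2][C:4](=[O:1])[c:8]1ccc[o:7]1`. You asked what moves in it and what that costs, and the answer starts at the far end of the drawing. There a pyridine ring is fused to an oxazole ring, and the oxazole joins a benzene ring through its carbon between nitrogen and oxygen. Along that benzene ring the next carbon bears fluorine, and the one after it is C5, with C3 on its other flank. C5 carries N2, N2 holds H2 and C4, and C4 holds O1 and C8. C8 belongs to a furan ring, whose oxygen is O7.

The step is a rotation about the carbon-nitrogen bond in an N-aryl amide. The turning bond is C4-N2, with C5 and H2 on one end and O1 and C8 on the other. Both energies and geometries are those of the neural network potential OrbMol v2. The drawing gives the same bonds at both ends of the step, and it leaves several questions open. Which atom on N2 faces O1 at each end? How does C4-N2 itself change at the top? Does N2 keep its shape? Do the carbonyl and the link to the furan respond? What becomes of the gap between H2 and O7? Does the benzene ring stay still? And what does the crossing cost?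

Take the sides first. C5 and H2 trade places: C5 is on the side of O1 at the start, H2 at the end. The dihedral angle O1-C4-N2-H2 passes from about -175° through 60° at the transition state to about 5°. At the start the dihedral angle O1-C4-N2-C5 is about -10°, at the saddle point -67°, at the end about -165°. At the transition state C5 and H2 straddle the carbonyl plane and lean toward O1.

Now the turning bond. At the saddle point C4-N2 stands at 1.45 Å; it is 1.37 Å at the start and 1.38 Å at the end. The sum of the three bond angles at N2 reads about 335° in the transition state, against 359° at the start and 359° at the end. C4-O1 comes to 1.20 Å at the saddle, against 1.21 Å at the start and 1.22 Å at the end. At the start C4-C8 is 1.48 Å, at the saddle point 1.46 Å, at the end 1.47 Å. At the start H2···O7 is 2.3 Å, at the saddle point 3.4 Å, at the end 3.8 Å. The group joined through N2-C5 turns as well. The departure from flat about N2-C5 reads about 40° at the saddle point, against about 70° at the start and about 45° at the end. The potential imitates ωB97M-V with def2-TZVPD.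

Now the energies. Barriers count from the first minimum, as gas-phase electronic energy, save where noted. The crossing takes a barrier of 14.0 kcal/mol in electronic energy. The path was traced from one initial conformer. The step ends 2.3 kcal/mol above its start in electronic energy. The profile also carries 11.7 kcal/mol in electronic energy for the reverse step. The same crossing carries a free energy barrier of 14.4 kcal/mol at 298 K (low modes after Grimme). In free energy at 298 K, end minus start is 3.0 kcal/mol. Just one of the two ways over the top was followed.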